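To make, in `C[CH:1]=[C:2](O)O.C/[CH:7]=[N:9]/O>>C[CH:1]1[C:2](O)(O)[N:9](O)[CH:7]1C`: C7-C1 and N9-C2; C2-C1 drops to a single bond, and C7-N9 drops to a single bond. Sorted by what happens to the bonds, this step stands with steps that start from two molecules, from a public data set, recomputed at one level, in which likewise a carbon-carbon bond forms, a carbon-nitrogen bond forms, a carbon-carbon double bond becomes a single bond and a carbon-nitrogen double bond becomes a single bond. For the class it counts which bonds change and which of them share an atom, nothing else in the molecules; no member has more than 10 non-hydrogen atoms.

The first molecule, `C[CH:1]=[C:2](O)O`, is a three-carbon alkene with both hydroxyl groups on the same end: C2 carries the two hydroxyl groups, and C1 carries a methyl group and a hydrogen. The second molecule, `C/[CH:7]=[N:9]/O`, is the oxime of acetaldehyde: C7 carries a methyl group and a hydrogen, and N9 carries a hydroxyl group. Each new bond joins an end of one double bond to an end of the other: the oxime carbon C7 bonds to the methyl-bearing carbon C1, and the oxime nitrogen N9 bonds to C2, the carbon with the hydroxyl groups. At the saddle point the reacting atoms C1, C2, N9 and C7 form a ring of four atoms. What is new in the product `C[CH:1]1[C:2](O)(O)[N:9](O)[CH:7]1C` is a four-membered ring of three carbons and one nitrogen: C2 is now a ring carbon bearing two hydroxyl groups next to N9, and N9 is a ring nitrogen bearing its hydroxyl group between C2 and C7.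

One level throughout, B3LYP-D3(BJ)/def2-SVP, geometries and harmonic frequencies included; 298.15 K, ideal gases at 1 atm each; in this class two molecules meet at the saddle point; each barrier is taken from the separated molecules. Zero-point energy, thermal enthalpy and entropy all change on the way up; the first two changes, and minus the temperature times the third, make the electronic barrier a free energy of activation. This step's barrier: 48.6 kcal/mol in electronic energy, 62.1 kcal/mol in free energy; the correction is +13.5 kcal/mol. +13.8 kcal/mol is the entropy term by itself: where two molecules moved and turned freely, one unit does so at the saddle point, and the rest has become vibration. 82 steps counted for the class: a median correction of +13.4 kcal/mol, four in five between +12.1 kcal/mol and +14.4 kcal/mol; this step's correction lies inside that range. With only the electronic barrier of a further step in hand: add 13.4 kcal/mol, keep 1.3 kcal/mol as margin; at least four of five counted steps lay inside. Tried on this step: 48.6 kcal/mol and 13.4 kcal/mol add up to 62.0 kcal/mol; the calculation gives 62.1 kcal/mol: 0.1 kcal/mol off, inside the margin.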